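I need the bonds that are made and broken, and I read them off `C[Se:8]CC#N.C1CC1[C:5](=[O:1])[O:9][OH:7]>>C[Se@:8](CC#N)=[O:7].C1CC1[C:5]([OH:1])=[O:9]`. Se8-O7 forms. H7-O1 forms. O7-H7 breaks. O7-O9 breaks. That makes two bonds formed and two broken. Around C5, C5-O1 drops to a single bond. O9-C5 rises to a double bond. So O7 ends on Se8, and H7 ends on O1. The three-membered carbon ring on C5 stays as drawn. Selenium keeps its methyl group and the carbon chain with the cyano group.

As drawn, from left to right, this step is an oxidation of a selenide to the selenoxide by a peracid.

Now I have the structures, and I want the energies of the path. The saddle point and the minima on both sides were optimised at B3LYP-D3(BJ)/def2-SVP. Every other level I take up here is a single point on those structures. What barrier does the geometry's own level give? What does each other level give for this same saddle point? What reaction energy goes with each? I take the levels one at a time.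

Unless something else is named, barriers are counted from the separated molecules and given in electronic energy, in the gas phase, at B3LYP-D3(BJ)/def2-SVP. The calculation gives a 4.2 kcal/mol barrier at B3LYP-D3(BJ)/def2-SVP in the gas phase, in electronic energy, above the separated molecules for this step. For the whole reaction I write down a -23.8 kcal/mol reaction energy at B3LYP-D3(BJ)/def2-SVP in the gas phase, in electronic energy, between the separate, relaxed molecules of the two sides. This pair is my reference.

I begin with a new functional setting and a new basis set on the same structures, and the calculation returns a 7.7 kcal/mol barrier at B3LYP/6-31G(d)//B3LYP-D3(BJ)/def2-SVP in the gas phase, in electronic energy, above the separated molecules. With B3LYP-D3(BJ)/def2-SVP as the reference, B3LYP/6-31G(d)//B3LYP-D3(BJ)/def2-SVP gives a barrier, counted from the separated molecules, that is 3.5 kcal/mol higher, in electronic energy in the gas phase. Its reaction energy comes out as a -21.9 kcal/mol reaction energy at B3LYP/6-31G(d)//B3LYP-D3(BJ)/def2-SVP in the gas phase, in electronic energy, between the separate, relaxed molecules of the two sides.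

Next I keep that basis set and change the functional. This single point yields an 18.7 kcal/mol barrier at M06-2X/6-31G(d)//B3LYP-D3(BJ)/def2-SVP in the gas phase, in electronic energy, above the separated molecules. With B3LYP-D3(BJ)/def2-SVP as the reference, M06-2X/6-31G(d)//B3LYP-D3(BJ)/def2-SVP gives a barrier, counted from the separated molecules, that is 14.5 kcal/mol higher, in electronic energy in the gas phase. For the whole reaction I note a -19.8 kcal/mol reaction energy at M06-2X/6-31G(d)//B3LYP-D3(BJ)/def2-SVP in the gas phase, in electronic energy, between the separate, relaxed molecules of the two sides.

Then I return to the basis set of the geometry's own level and take a third functional. Here I find a 7.9 kcal/mol barrier at PBE0-D3(BJ)/def2-SVP//B3LYP-D3(BJ)/def2-SVP in the gas phase, in electronic energy, above the separated molecules. With B3LYP-D3(BJ)/def2-SVP as the reference, PBE0-D3(BJ)/def2-SVP//B3LYP-D3(BJ)/def2-SVP gives a barrier, counted from the separated molecules, that is 3.7 kcal/mol higher, in electronic energy in the gas phase. The reaction stands at a -23.7 kcal/mol reaction energy at PBE0-D3(BJ)/def2-SVP//B3LYP-D3(BJ)/def2-SVP in the gas phase, in electronic energy, between the separate, relaxed molecules of the two sides.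

One step remains. I keep that functional and change the basis set. I read an 8.4 kcal/mol barrier at PBE0-D3(BJ)/def2-TZVP//B3LYP-D3(BJ)/def2-SVP in the gas phase, in electronic energy, above the separated molecules. The two sides of the reaction come to a -30.8 kcal/mol reaction energy at PBE0-D3(BJ)/def2-TZVP//B3LYP-D3(BJ)/def2-SVP in the gas phase, in electronic energy, between the separate, relaxed molecules of the two sides. With B3LYP-D3(BJ)/def2-SVP as the reference, PBE0-D3(BJ)/def2-TZVP//B3LYP-D3(BJ)/def2-SVP gives a barrier, counted from the separated molecules, that is 4.2 kcal/mol higher, in electronic energy in the gas phase.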